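`CCOC(=O)C/[C:6]([CH2:5]C(=O)OCC)=[O+:9]/[O-:4]>>CCOC(=O)C/[C:6](=[CH:5]\C(=O)OCC)[O:9][OH:4]`

`c1coc(C/[C:6](=[O+:9]/[O-:4])[CH2:5]c2ccco2)c1>>c1coc(C/[C:6]([O:9][OH:4])=[CH:5]\c2ccco2)c1`

As drawn, from left to right, either reaction is a 1,4-shift of a hydrogen from the syn alkyl group of a carbonyl oxide to its end oxygen.

In the ethoxycarbonyl member and the 2-furyl member alike, the working part of the molecule is the same. C6 is the carbon of the carbonyl oxide and is joined to O9, and O9 is joined to the end oxygen O4. As drawn, O9 carries the positive charge and O4 the negative one. C5 is a methylene carbon on C6, and H5 is one of its two hydrogens. C6 also carries a second methylene carbon, which stays a methylene in the product.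

In both reactions H5-O4 forms and H5-C5 breaks. C5-C6 rises to a double bond, and C6-O9 drops to a single bond.

The one thing changed is the group on C5. In the ethoxycarbonyl member it is an ethyl ester, attached through its carbonyl carbon. In the 2-furyl member it is a five-membered ring with one oxygen, attached through the ring carbon next to that oxygen. This group sits directly on C5, the carbon that gives up H5, and so next to C6. Each molecule carries a second copy of its group on the other methylene carbon.

Each product is an alkene with a hydroperoxide on C6: the chain C6-O9-O4 now ends in H5, and C5 keeps its group and one hydrogen.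

For either member a barrier is the height above the reactant at its lowest located minimum; the kind of energy and the medium stay the same throughout: electronic energy, in the gas phase; no structure is optimised anew for either level: the geometries are those of B3LYP-D3(BJ)/def2-SVP; at 1.0 kcal/mol or less a gap counts as too close to call.

The ethoxycarbonyl member comes to a barrier of 11.8 kcal/mol at B3LYP-D3(BJ)/def2-SVP, the 2-furyl member to one of 13.8 kcal/mol: the two lie 2.0 kcal/mol apart, and the ethoxycarbonyl member has the lower barrier.

For the ethoxycarbonyl member the barrier at B3LYP-D3(BJ)/def2-TZVP is 13.1 kcal/mol, for the 2-furyl member it is 15.7 kcal/mol: the ethoxycarbonyl member has the lower one, by 2.6 kcal/mol.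

The barriers move by +1.3 kcal/mol for the ethoxycarbonyl member and by +1.9 kcal/mol for the 2-furyl member between B3LYP-D3(BJ)/def2-SVP and B3LYP-D3(BJ)/def2-TZVP: the gap (the 2-furyl member's barrier less the ethoxycarbonyl member's) goes from +2.0 kcal/mol to +2.6 kcal/mol and so moves by 0.6 kcal/mol.

Over 82 counted pairs, made of 38 reactions of this class, a single barrier moves by a median of 1.4 kcal/mol, the gap of a pair by a median of 0.4 kcal/mol, signs left aside; eight of ten gaps keep within 0.9 kcal/mol; 54 of the pairs have a gap that is called at B3LYP-D3(BJ)/def2-SVP: at B3LYP-D3(BJ)/def2-TZVP the order is kept in 51 of these, turned round in none and too close to call in 3; the count holds this pair too.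

For a further pair of this class, take the gap at B3LYP-D3(BJ)/def2-SVP as the estimate of the gap at B3LYP-D3(BJ)/def2-TZVP, usually to within 0.9 kcal/mol; the barriers themselves move at least twice as far: 1.4 kcal/mol in the median against 0.4 kcal/mol; none of these numbers says how accurate either level is.

Here the gap moves by 0.6 kcal/mol and so lies within the 0.9 kcal/mol that eight of ten keep; and the order stands: the lower barrier is the ethoxycarbonyl member's at B3LYP-D3(BJ)/def2-SVP and at B3LYP-D3(BJ)/def2-TZVP.

How often such an estimate holds was counted on some computed cases of the class; for further cases it may hold less often.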